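`C[C:3](C)=[N+:1]=[N-:2].C/[CH:4]=[CH:9]/C>>C[C:3]1(C)[N:1]=[N:2][C@H:9](C)[C@H:4]1C`

`C[C:3](C)=[N+:1]=[N-:2].C/[CH:4]=[CH:9]/[N+](=O)[O-]>>C[C:3]1(C)[N:1]=[N:2][C@@H:9]([N+](=O)[O-])[C@@H:4]1C`

One class holds both reactions shown: taken from left to right as drawn, either one is a 1,3-dipolar cycloaddition of a diazo compound to an alkene.

The methyl member and the nitro member start from one and the same diazo compound: C3 carries two methyl groups and a double bond to N1, and N1 has a double bond to N2, with a formal plus charge on N1 and a formal minus charge on N2. Its partner on the left-hand side is an open-chain alkene with the double bond between C4 and C9, and C4 carries a methyl group in both members. The one change is on C9: in the methyl member it carries a second methyl group, in the nitro member a nitro group.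

The right-hand side of each reaction is a single molecule, a five-membered ring of C3, N1, N2, C9 and C4. That ring has two bonds the left-hand side lacks, C3-C4 and N2-C9. C3-N1 drops to a single bond, C4-C9 drops to a single bond, and the formal charges on N1 and N2 are gone.

The changed group stands directly on an atom whose bonds change. On the left-hand side it is on C9 as an alkene carbon; on the right-hand side it is on C9 as a ring carbon, bonded to N2 and C4.

The reaction energies compared are electronic ones, from the single level B3LYP-D3(BJ)/def2-SVP; reaction energies are ranked with their signs, the more negative being the lower, and not ranked at 1.0 kcal/mol or less apart; the same structures, those optimised in the gas phase, are used in both media; right-hand side less left-hand side, taken between the separate, relaxed molecules of the two sides: that is either member's reaction energy.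

In the gas phase the methyl member shows a reaction energy of -35.2 kcal/mol, the nitro member one of -31.2 kcal/mol: the methyl member is lower in reaction energy by 4.0 kcal/mol.

The reaction energies in a conductor-like polarizable continuum model of toluene are -36.3 kcal/mol (the methyl member) and -31.0 kcal/mol (the nitro member); the difference comes to 5.3 kcal/mol, and the lower value belongs to the methyl member.

The difference, the nitro member's reaction energy less the methyl member's, is itself a reaction energy: that of a formal exchange, the nitro member's reaction run forwards and the methyl member's run backwards.

The shifts from the gas phase to the conductor-like model of toluene are -1.1 kcal/mol (the methyl member) and +0.2 kcal/mol (the nitro member); the difference between the two changes by 1.3 kcal/mol, from +4.0 kcal/mol to +5.3 kcal/mol.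

For 132 pairs from 150 reactions of the class, 0.3 kcal/mol is the median size of a difference's change, 0.9 kcal/mol that of a reaction energy's shift; in eight pairs out of ten the change is 0.7 kcal/mol or less; a lower member can be named in the gas phase in 92 pairs: in the conductor-like model of toluene the same member is lower in 88, the other in none, and the call is too close in 4; that count includes this pair.

On a further pair from this class, the difference in the gas phase is kept as the estimate in the conductor-like model of toluene, with 0.7 kcal/mol either way covering eight cases out of ten; of the 92 ranked pairs the ranking survives in 88; the 0.3 kcal/mol of a difference compares with 0.9 kcal/mol for a reaction energy on its own: at least double; what is measured is the change of medium, not the error of the continuum model.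

In this pair the difference changes by 1.3 kcal/mol, outside the rule's 0.7 kcal/mol; in the gas phase as in the conductor-like model of toluene, the lower reaction energy belongs to the methyl member.

How often such an estimate holds was counted on some computed cases of the class; for further cases it may hold less often.

The gas-phase reaction energies are better taken from ωB97M-V/def2-TZVP, which on the same geometries gives -42.9 kcal/mol for the methyl member and -38.7 kcal/mol for the nitro member.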